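A: Read the groups off the ring first: `C=[C:9]1NC=[C:8](C)[CH2:6][O:3]1`. C9 carries an exocyclic methylene and sits between the ring nitrogen and O3. C8 carries a methyl group and is double bonded to the ring methine. C6 is a methylene joining C8 to O3.

B: And the whole step as drawn?

A: `C=[C:9]1NC=[C:8](C)[CH2:6][O:3]1>>[O:3]=[CH2:6].C=[C:9]1NC=[C:8]1C`

B: Which bonds change?

A: C9-C8 forms, C6-C8 breaks and C9-O3 breaks, while C6-O3 rises to a double bond. The six-membered ring thus gives up O3 and C6 as formaldehyde, and C9, the nitrogen, the methine and C8 close a four-membered ring.

B: What would one expect from the drawing alone, before any number?

A: The forecaster reasoned that cleaving C6-C8 should be the cheapest motion, with the oxygen lone pair moving toward C6 to build the carbonyl. It expected C6-C8 to break first. C9-C8 formation and C9-O3 cleavage should then come together in a second phase, so the path would run in two stages.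

B: And the position of the transition state, and its height?

A: The forecaster judged that the transition state should resemble the products and lie late, since the ring left behind would carry two double bonds. It reasoned that the barrier should be high because two bonds must break against only one that forms.

B: Then to the calculation. What energies are we reading?

A: Unless something else is named, an energy here is an electronic energy at B3LYP-D3(BJ)/def2-SVP in the gas phase, and a barrier is counted from the minimum at the reactant end of the path. By bond order is meant the Wiberg bond order in the IAO basis.

B: Where do C9-C8, C6-C8 and C9-O3 stand on the climb?

A: 25% into the stretch of the path in which the bonds change, the electronic energy at B3LYP-D3(BJ)/def2-SVP in the gas phase stands at 88.1 kcal/mol above the minimum at the reactant end of the path; C9-C8 is 1.73 Å long (bond order 0.64), C6-C8 is 1.53 Å long (0.96), C9-O3 is 1.48 Å long (0.83).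

B: Where does the transition state lie?

A: The transition state lies at 41% of the stretch of the path in which the bonds change. The blind forecast that the transition state would be late does not hold: the three forming and breaking bonds have made 47% of their change in bond order at the transition state, on average: by that measure (under 40% early, over 60% late) it is central; where it lies on the way, in per cent of the stretch, is another measure.

B: Do the bonds change together or one after the other?

A: The blind forecast that C6-C8 would change before C9-C8 along the path does not hold: along the path C6-C8 lags behind C9-C8. Along the path C9-O3 lags behind C9-C8, and along the path C9-O3 changes before C6-C8. So the blind forecast that C9-C8 formation and C9-O3 cleavage would come together does not hold either.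

B: And how many stages does the path run through?

A: The blind forecast that the path would run in two stages does not hold: the path has a single stage.

B: What does C6-C8 look like further along, with C9-O3 beside it?

A: 74% into the stretch of the path in which the bonds change, the electronic energy at B3LYP-D3(BJ)/def2-SVP in the gas phase stands at 74.7 kcal/mol above the minimum at the reactant end of the path; C9-C8 is 1.53 Å long (bond order 0.95), C6-C8 is 1.83 Å long (0.52), C9-O3 is 2.36 Å long (0.03). At 74% of that stretch the path is not yet at its end: the energy there lies 27.2 kcal/mol above the minimum at the product end of the path. The calculation gives a reaction energy of 47.5 kcal/mol in electronic energy between the minima at the two ends of the path at B3LYP-D3(BJ)/def2-SVP in the gas phase.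

B: How high is the pass on this path?

A: The climb comes out as a 90.8 kcal/mol barrier in electronic energy above the minimum at the reactant end of the path at ωB97M-V/def2-TZVP//B3LYP-D3(BJ)/def2-SVP in the gas phase. Beside it stands a 94.1 kcal/mol barrier in electronic energy above the minimum at the reactant end of the path at B3LYP-D3(BJ)/def2-SVP in the gas phase. The blind forecast of 55.0 kcal/mol for the barrier in electronic energy above the minimum at the reactant end of the path at B3LYP-D3(BJ)/def2-SVP in the gas phase came out 39.1 kcal/mol too low.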